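`FC(F)(F)/[CH:2]=[CH:5]/[CH:3]=[O:8].C1CC[C:6](=[CH2:1])C1`

What sits on the reacting atoms? I start there. C2 carries the trifluoromethyl group. C2 is double-bonded to C5. C5 is joined to C3. C3 is the carbonyl carbon, and O8 is its oxygen. That is one partner. In the other partner, C1 is a terminal methylene. It is double-bonded to C6. C6 is a ring carbon of a five-membered ring, and it carries no hydrogen.

Here is the reaction as drawn: `FC(F)(F)/[CH:2]=[CH:5]/[CH:3]=[O:8].C1CC[C:6](=[CH2:1])C1>>FC(F)(F)[C@@H:2]1[CH:5]=[CH:3][O:8][C:6]2(CCCC2)[CH2:1]1`

I read the changes off the drawing. C2-C1 forms. O8-C6 forms. C5-C3 rises to a double bond. C2-C5 drops to a single bond. C3-O8 drops to a single bond, and so does C1-C6.

As drawn, from left to right, this step is a hetero-Diels-Alder reaction of a heterodiene with an alkene.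

Now the expectations from the structures. The forecaster reasoned that the trifluoromethyl group would make C2 strongly electrophilic. It reasoned that C1 should be the nucleophilic end of the other partner and that C6 could stabilise positive charge. The forecaster concluded that C1 should attack C2 first and that O8-C6 would lag. The forecaster argued that the carbon-oxygen bond should be the weaker one to form. The forecaster pictured a path in two stages through a single transition state. It expected only the first bond to be partly formed there, and it judged that this would place the transition state early. The forecaster also thought the two partners should react readily, and it guessed a number for the barrier.

I fix my terms. Here the level is B3LYP-D3(BJ)/def2-SVP in the gas phase, energies are told in electronic energy and a barrier is measured from the complex of the two partners, save where something else is named. By bond order is meant the Wiberg bond order in the IAO basis.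

I watch C2-C1 and O8-C6. 2% into the stretch of the path in which the bonds change, the electronic energy at B3LYP-D3(BJ)/def2-SVP in the gas phase stands at 5.7 kcal/mol above the complex of the two partners; C2-C1 is 2.55 Å long (bond order 0.09), O8-C6 is 2.82 Å long (0.03).

Where does the transition state lie? The transition state is reached at 40% of the stretch of the path in which the bonds change. The blind forecast that the transition state would be early holds: early or late is judged here by the bond orders: on average the two forming bonds have come 34% of their way at the transition state (early under 40%, late over 60%), which makes it early; the place on the way, in per cent of the stretch, is a second measure.

How high is the climb? I read a barrier of 20.2 kcal/mol above the complex of the two partners, in electronic energy at ωB97M-V/def2-TZVP//B3LYP-D3(BJ)/def2-SVP in the gas phase. On the path itself I read a barrier of 15.0 kcal/mol above the complex of the two partners, in electronic energy at B3LYP-D3(BJ)/def2-SVP in the gas phase. The blind forecast of 15.0 kcal/mol for the barrier in electronic energy above the complex of the two partners at B3LYP-D3(BJ)/def2-SVP in the gas phase was exactly right, which counts as a hit.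

Do the two forming bonds change together or one after the other? The blind forecast that C2-C1 would change before O8-C6 along the path holds: along the path O8-C6 lags behind C2-C1. I take each bond in turn. C2-C1 reaches half of its change at 40% of the stretch of the path in which the bonds change. O8-C6 reaches half of its change at 66% of that stretch.

Now the shape of the path. The blind forecast that the path would run in two stages does not hold: along the path the bonds change in one stage.

I go back to C1, C2, C6 and O8. 73% into the stretch of the path in which the bonds change, the electronic energy at B3LYP-D3(BJ)/def2-SVP in the gas phase stands at 0.2 kcal/mol above the complex of the two partners; C2-C1 is 1.59 Å long (bond order 0.91), O8-C6 is 2.04 Å long (0.53).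

From the point at 73% of that stretch the energy has 33.6 kcal/mol yet to fall to the minimum at the product end of the path. The calculation gives a reaction energy of -33.4 kcal/mol between the minima at the two ends of the path, in electronic energy at B3LYP-D3(BJ)/def2-SVP in the gas phase.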